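What sits on the reacting atoms, read straight off the drawing: `CCC[C:2]#[N+:6][S-:1].C[Se][CH:9]=[CH2:8]>>CCC[C:2]1=[N:6][S:1][C@H:9]([Se]C)[CH2:8]1`.

The step drawn here, read from left to right, is a 1,3-dipolar cycloaddition of a nitrile sulfide to an alkene.

Left-hand molecule, `CCC[C:2]#[N+:6][S-:1]`: a straight propyl chain on C2, and C2 triple-bonded to N6. N6 carries the formal plus charge. S1 is bound to N6 and to nothing else, and it carries the formal minus charge. The reacting chain of this molecule is therefore C2, N6, S1, and its one substituent, the propyl group, stands on C2.

Right-hand molecule, `[CH2:8]=[CH:9][Se]C`: C9 and C8 are joined by a double bond. C9 bears one hydrogen and a selenium atom, and that selenium carries a methyl group. C8 is the bare methylene end, with two hydrogens and no other group. Note for later: the two alkene carbons are different, one substituted and one not.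

Now the bonds. Two bonds form. C2-C8 is a new bond, joining the propyl-bearing carbon to the methylene end. S1-C9 is the other new bond, joining the sulfur to the carbon that bears selenium. No bond breaks as drawn. C2-N6 goes from a triple to a double bond, and C8-C9 drops to a single bond. The nitrogen-sulfur bond stays a single bond in the drawing, and the methyl group stays on selenium.

The product, `CCC[C:2]1=[N:6][S:1][C@H:9]([Se]C)[CH2:8]1`, has a new five-membered ring of C2, N6, S1, C9 and C8, and the formal charges are gone. C2 now bears the propyl group and the double bond to N6 inside the ring. C9 is a stereocentre, drawn as one configuration, with its hydrogen, its selenium group and S1 as neighbours, and C8 is a ring methylene.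

In this class two molecules meet at the saddle point; level, geometries and harmonic frequencies: B3LYP-D3(BJ)/def2-SVP; ideal gases, 298.15 K, 1 atm each; barriers count from the separated molecules. A Gibbs free energy of activation adds to the electronic barrier the changes in zero-point energy, thermal enthalpy and, times minus the temperature, entropy. The barrier goes from 2.4 kcal/mol in electronic energy to 16.2 kcal/mol in free energy: by +13.8 kcal/mol. By itself the entropy term is +13.3 kcal/mol: two molecules that moved freely are one unit at the saddle point, and that motion is now vibration. 491 reactions counted for the class: a median correction of +13.3 kcal/mol, four in five between +12.2 kcal/mol and +14.8 kcal/mol; here it lies inside that range. What to try on a further reaction of the class: add 13.3 kcal/mol, allow a margin of 1.5 kcal/mol; at least four cases in five stayed inside that. 2.4 kcal/mol plus 13.3 kcal/mol makes 15.7 kcal/mol; computed: 16.2 kcal/mol; the gap, 0.5 kcal/mol, lies inside the margin.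

How often such an estimate holds was counted on some computed cases of the class; for further cases it may hold less often.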